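`CC[C@@H:3](C(F)(F)F)[C:4](=O)[CH:8]=[N+:2]=[N-:6]`

C3 carries an ethyl group, a trifluoromethyl group and a hydrogen, and it is bonded to the carbonyl carbon C4. C8 stands on the other side of C4 and bears the diazo unit, N2 and N6. Drawn out, the step is `CC[C@@H:3](C(F)(F)F)[C:4](=O)[CH:8]=[N+:2]=[N-:6]>>CC[C@@H:3](C(F)(F)F)[CH:8]=[C:4]=O.[N:2]#[N:6]`.

As drawn, from left to right, this step is a Wolff rearrangement.

Reading the two sides: C3-C8 forms, C3-C4 breaks and C8-N2 breaks. C4-C8 rises to a double bond, and N2 and N6 leave as dinitrogen.

The forecaster pictured nitrogen loss and the shift of C3 as one motion. It reasoned that C3 would move as a nucleophile toward a carbene-like C8. The trifluoromethyl group should pull electron density from C3 and make the shift harder than for a plain alkyl group. The forecaster expected the reaction to run clearly downhill. It reasoned that the triple bond of dinitrogen would be much stronger than the bonding given up.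

Now the height of the climb. Barriers are counted from the reactant at its lowest located minimum; unless something else is named they are given in electronic energy, in the gas phase, at ωB97M-V/def2-TZVP//B3LYP-D3(BJ)/def2-SVP. The calculation finds a 34.0 kcal/mol barrier in electronic energy above the reactant at its lowest located minimum at ωB97M-V/def2-TZVP//B3LYP-D3(BJ)/def2-SVP in the gas phase. The blind forecast of 30.0 kcal/mol for the barrier in electronic energy above the reactant at its lowest located minimum at ωB97M-V/def2-TZVP//B3LYP-D3(BJ)/def2-SVP in the gas phase lies 4.0 kcal/mol under the calculated value.

Note to self: walk through the kinds of energy, one at a time. Next comes a 30.1 kcal/mol barrier in electronic energy with zero-point energy above the reactant at its lowest located minimum at ωB97M-V/def2-TZVP//B3LYP-D3(BJ)/def2-SVP in the gas phase. After that I write down a 30.9 kcal/mol barrier in enthalpy above the reactant at its lowest located minimum at ωB97M-V/def2-TZVP//B3LYP-D3(BJ)/def2-SVP in the gas phase. The harmonic treatment then gives a 28.6 kcal/mol barrier in free energy (harmonic, 1 atm) above the reactant at its lowest located minimum at ωB97M-V/def2-TZVP//B3LYP-D3(BJ)/def2-SVP in the gas phase. Going from electronic energy to free energy (harmonic, 1 atm) at B3LYP-D3(BJ)/def2-SVP in the gas phase lowers the barrier, counted from the reactant at its lowest located minimum, by 5.4 kcal/mol.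

Low modes after Grimme means that each vibration's entropy lies between that of a harmonic oscillator and that of a free rotor, the softer the vibration the closer to the rotor, while zero-point energy and enthalpy stay harmonic. With that treatment the calculation has a 29.1 kcal/mol barrier in free energy (low modes after Grimme, 1 atm) above the reactant at its lowest located minimum at ωB97M-V/def2-TZVP//B3LYP-D3(BJ)/def2-SVP in the gas phase.

The standard state is the last thing to change. On the harmonic side I note a 28.6 kcal/mol barrier in free energy (harmonic, 1 M) above the reactant at its lowest located minimum at ωB97M-V/def2-TZVP//B3LYP-D3(BJ)/def2-SVP in the gas phase. Its partner is a 29.1 kcal/mol barrier in free energy (low modes after Grimme, 1 M) above the reactant at its lowest located minimum at ωB97M-V/def2-TZVP//B3LYP-D3(BJ)/def2-SVP in the gas phase.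

Now the zero of the count. The minimum at the reactant end of the path is a starting point of its own. There I write down a 34.0 kcal/mol barrier in electronic energy above the minimum at the reactant end of the path at ωB97M-V/def2-TZVP//B3LYP-D3(BJ)/def2-SVP in the gas phase.

Last question: where the step leads. The first entry is a reaction energy of -24.7 kcal/mol in electronic energy between the minima at the two ends of the path at B3LYP-D3(BJ)/def2-SVP in the gas phase. Beside it stands a reaction energy of -35.9 kcal/mol in electronic energy between the minima at the two ends of the path at ωB97M-V/def2-TZVP//B3LYP-D3(BJ)/def2-SVP in the gas phase. Then comes a reaction energy of -35.0 kcal/mol in electronic energy between the separate, relaxed molecules of the two sides at ωB97M-V/def2-TZVP//B3LYP-D3(BJ)/def2-SVP in the gas phase. The blind forecast of -25.0 kcal/mol for the reaction energy in electronic energy between the separate, relaxed molecules of the two sides at ωB97M-V/def2-TZVP//B3LYP-D3(BJ)/def2-SVP in the gas phase lies 10.0 kcal/mol over the calculated value.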